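A forecaster given only the structures would begin with the two ends of the dipole in `C[CH:1]=[N+:5]=[N-:9].Fc1c(F)c(F)c(C[C:4]#[CH:7])c(F)c1F>>C[C@H:1]1[N:5]=[N:9][CH:7]=[C:4]1Cc1c(F)c(F)c(F)c(F)c1F`. The step drawn here, read from left to right, is a 1,3-dipolar cycloaddition of a diazo compound to an alkyne. In the drawing, partner A is `C[CH:1]=[N+:5]=[N-:9]`, which bears C1, N5 and N9, and partner B is `[CH:7]#[C:4]Cc1c(F)c(F)c(F)c(F)c1F`, which bears C4 and C7. C1 carries a methyl group and a hydrogen, N5 is the central nitrogen with a formal positive charge, and N9 is the terminal nitrogen with a formal negative charge. C7 is the terminal alkyne carbon and keeps its hydrogen. C4 is the internal alkyne carbon, and a methylene joins it to a ring with five fluorines. In the drawn product C1 is bonded to N5, N5 to N9, N9 to C7, C7 to C4 and C4 back to C1, so a ring of five atoms closes. The two new bonds are C1-C4 and N9-C7. C1-N5 drops to a single bond, and the triple bond C4-C7 becomes a double bond.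

The forecaster reasoned that C1 should be the nucleophilic end of the dipole. The forecaster thought that the methyl group would raise this nucleophilicity slightly. It reasoned that the fluorinated ring should lower the alkyne's orbitals only modestly, since the methylene would insulate the ring from the triple bond. The forecaster argued that the alkyne would have to bend and give up part of its linear pi system on the way to the ring, and that the dipole would have to bend as well. The forecaster concluded that the barrier above the complex of the two partners should be set by these bending costs, with only modest help from the ring. Both forming bonds were expected to remain long at the saddle point. The forecaster reasoned that the methyl group on C1 and the benzyl arm on C4 would keep these two carbons apart, and that C1-C4 would therefore stay longer than N9-C7. The forecaster judged the reaction strongly exothermic, and it concluded that the transition state should be early, with a geometry closer to the reactant complex than to the product ring.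

In the calculation, the path runs in one stage. The optimised saddle point has a single imaginary frequency of 449i cm-1. Of the stretching of the two forming bonds in the imaginary mode, C1-C4 makes up 62%, and of the stretching of the two forming bonds in the imaginary mode, N9-C7 makes up 38%.

The height of this saddle point comes next, and unless the sentence names something else, read every energy as electronic energy at ωB97M-V/def2-TZVP on geometries from B3LYP-D3(BJ)/def2-SVP in the gas phase and every barrier as measured from the complex of the two partners. The calculation gives a 17.3 kcal/mol barrier above the complex of the two partners, in electronic energy at ωB97M-V/def2-TZVP//B3LYP-D3(BJ)/def2-SVP in the gas phase. The blind forecast of 18.0 kcal/mol for the barrier in electronic energy above the complex of the two partners at ωB97M-V/def2-TZVP//B3LYP-D3(BJ)/def2-SVP in the gas phase proved 0.7 kcal/mol too high, which counts as a hit. Beyond the saddle point comes a reaction energy that comes to -56.6 kcal/mol between the minima at the two ends of the path, in electronic energy at ωB97M-V/def2-TZVP//B3LYP-D3(BJ)/def2-SVP in the gas phase.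

The geometry of the saddle point answers the question of distances. The optimised structure has a C1-C4 distance of 2.27 Å at the transition state. The forecast of 2.38 Å for C1-C4 proved 0.11 Å too long, which counts as a hit. The finished ring has a C1-C4 distance of 1.50 Å at the product end of the path. The other forming bond shows an N9-C7 distance of 2.32 Å at the transition state. The forecast of 2.22 Å for N9-C7 proved 0.10 Å too short, which counts as a hit. The product ring holds an N9-C7 distance of 1.43 Å at the product end of the path.

The remaining numbers need a convention: by bond order is meant the Wiberg bond order in the IAO basis, by charge the IAO charge, at B3LYP-D3(BJ)/def2-SVP. Between the two molecules, partner A has given up 0.12 e of charge at the transition state, and partner B has taken up 0.12 e of charge at the transition state. At the carbon end of the dipole the computed values are C1 with a charge of -0.25 e at the reactant end of the path and C1 with a charge of -0.13 e at the transition state. At the nitrogen end they are N9 with a charge of -0.17 e at the reactant end of the path and N9 with a charge of -0.09 e at the transition state. The internal alkyne carbon appears as C4 with a charge of -0.04 e at the reactant end of the path and C4 with a charge of -0.07 e at the transition state, and the terminal one as C7 with a charge of -0.21 e at the reactant end of the path and C7 with a charge of -0.25 e at the transition state.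

Among the bonds already present in the two molecules, the saddle point has a bond order of 1.31 for C1-N5, a bond order of 2.58 for C4-C7 and a bond order of 2.29 for N5-N9. Turning to the new bonds, the bond order of C1-C4 at the transition state, 0.29, and that of N9-C7, 0.26, are about the same. C1-C4 stands at 28% of its change in bond order at the transition state, and N9-C7 stands at 23% of its change in bond order. On average the two forming bonds stand at 26% of their change in bond order, with a synchronicity of 0.89 at the transition state. The blind forecast that the transition state would be early holds: the saddle point is early.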